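`CCC[C@H:7]([CH3:5])[O:9][C:6](SC)=[S:8]>>CCC[CH:7]=[CH2:5].CS[C:6](=[O:9])[SH:8]`

`CS[C:6](=[S:8])[O:9][C@H:7](C#N)[CH3:5]>>CS[C:6]([SH:8])=[O:9].N#C[CH:7]=[CH2:5]`

One class holds both reactions shown: taken from left to right as drawn, either one is a Chugaev elimination.

The single change between the two structures is one group on C7: a propyl chain in the 2-pentyl member, a cyano group in the 1-cyanoethyl member. On the left-hand side of each reaction stands one molecule, in which O9 links C7 to C6. C6 also carries a methylthio group and a double bond to S8, and C7 carries, besides the changed group, the methyl carbon C5 with its hydrogen H5. On the right-hand side stand two molecules. One of them is common to both members: C6 bears O9 as a carbonyl oxygen, the methylthio group and S8, with the former H5 on S8. The other is an alkene. The bond H5-S8 forms, while H5-C5 and C7-O9 break. C5-C7 rises to a double bond, O9-C6 rises to a double bond, and C6-S8 drops to a single bond. On both sides the changed group is bonded directly to C7, an atom whose bonds change. On the right-hand side it belongs to the alkene.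

A difference of 1.0 kcal/mol or less is too close to call; above that, the lower reaction energy is the more negative or less positive one; structures are not part of the comparison: reactants and products are the gas-phase ones in both media; for both members the reaction energy is taken between the separate, relaxed molecules of the two sides, right-hand side less left-hand side; only the medium changes; the reaction energies stay electronic and at B3LYP-D3(BJ)/def2-SVP.

The reaction energies in the gas phase are 18.4 kcal/mol (the 2-pentyl member) and 9.9 kcal/mol (the 1-cyanoethyl member): a difference of 8.5 kcal/mol, and the 1-cyanoethyl member lies lower.

The 2-pentyl member's reaction energy in a conductor-like polarizable continuum model of acetonitrile amounts to 18.0 kcal/mol, the 1-cyanoethyl member's to 8.5 kcal/mol: the 1-cyanoethyl member is lower in reaction energy by 9.5 kcal/mol.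

Subtracting the 2-pentyl member's reaction energy from the 1-cyanoethyl member's gives the energy of a formal exchange: the 1-cyanoethyl member's reaction forwards, the 2-pentyl member's backwards.

From the gas phase to the conductor-like model of acetonitrile, -0.4 kcal/mol is the shift of the 2-pentyl member's reaction energy and -1.4 kcal/mol that of the 1-cyanoethyl member's; with its sign, the difference is -8.5 kcal/mol before and -9.5 kcal/mol after the change, 1.0 kcal/mol apart.

For this class the count runs over 75 pairs, which draw on 92 reactions: one reaction energy shifts by 0.9 kcal/mol and a pair's difference by 0.5 kcal/mol (median sizes); in eight pairs out of ten the difference changes by 1.0 kcal/mol at most; of 61 pairs with a lower member in the gas phase, that member is still the lower in the conductor-like model of acetonitrile in 57, the other one in none, and the call is too close in 4; this pair is part of that count.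

On a further pair from this class, estimate the difference in the conductor-like model of acetonitrile by the one in the gas phase; eight times out of ten the two lie within 1.0 kcal/mol; the ranking is kept in 57 of 61 ranked pairs; single reaction energies are shifted more, but less than twice as much: 0.9 kcal/mol against 0.5 kcal/mol in the median; the accuracy of the continuum model is not what these counts test.

The rule, applied to this pair, misses by 1.0 kcal/mol, within the 1.0 kcal/mol allowed; and the 1-cyanoethyl member keeps the lower reaction energy from the gas phase to the conductor-like model of acetonitrile.

How often such an estimate holds was counted on some computed cases of the class; for further cases it may hold less often.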